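Let's begin at the board with what sits on the atoms that are going to react. Partner A is `C=C[C:5]#[N+:3][O-:4]`, which bears N3, O4 and C5, and partner B is `COC[C:8](=[O:6])C(F)F`, which bears O6 and C8. On partner A, a vinyl group stands on C5, and C5 is triple-bonded to N3, which carries O4. On partner B, C8 carries a methoxymethyl group and a difluoromethyl group and is double-bonded to O6. Now we write out the whole change: `C=C[C:5]#[N+:3][O-:4].COC[C:8](C(F)F)=[O:6]>>C=C[C:5]1=[N:3][O:4][C@@:8](COC)(C(F)F)[O:6]1`. The step drawn here, read from left to right, is a 1,3-dipolar cycloaddition of a nitrile oxide to a carbonyl group.

Reading the two sides against each other, we see that C5-O6 forms and O4-C8 forms. The product has a ring of five atoms: C5, N3, O4, C8 and O6. In the drawing, C5-N3 drops to a double bond and O6-C8 drops to a single bond. That leaves us several questions. Does the path pass through any intermediate? How long are the new bonds at the saddle point, and how far has each come? Which partner gives electrons? What does it cost to bend each partner into shape, and how high is the barrier?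

Taking the path itself, the path has a single stage. The saddle point shows 2.00 Å for C5-O6 and 2.10 Å for O4-C8 at the transition state. Across the path, we can set beside these C5-O6 measuring 1.36 Å at the product end of the path and O4-C8 measuring 1.43 Å. To follow the bonding, note that the charges are IAO charges and the bond orders are of Wiberg's kind, in the IAO basis, at B3LYP-D3(BJ)/def2-SVP. Turning to the two new bonds, the bond order of C5-O6 at the transition state, 0.29, and that of O4-C8, 0.29, are about the same. The two forming bonds have made 29% of their change in bond order on average at the transition state, and this is an early transition state. Among the bonds already present, the same structure has a bond order of 2.11 for C5-N3 at the transition state, a bond order of 1.57 for O6-C8 and a bond order of 1.30 for N3-O4.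

Now the electrons. Partner A has given up 0.09 e of charge at the transition state, and partner B has taken up 0.09 e of charge at the transition state. On the orbital side of that question, the gap from the HOMO of partner A to the LUMO of partner B at B3LYP-D3(BJ)/def2-SVP, 5.1 eV, is smaller than the gap from the HOMO of partner B to the LUMO of partner A at B3LYP-D3(BJ)/def2-SVP, 5.6 eV.

We are ready for energies, and what follows is enthalpy at ωB97M-V/def2-TZVP on geometries from B3LYP-D3(BJ)/def2-SVP in the gas phase wherever nothing else is named, with each barrier counted from the complex of the two partners. What does the bending cost? The electronic distortion energy of partner A at B3LYP-D3(BJ)/def2-SVP in the gas phase, 23.7 kcal/mol, is larger than that of partner B, 8.1 kcal/mol. Against that cost we write an electronic interaction energy of -26.9 kcal/mol between the two distorted partners at the transition state at B3LYP-D3(BJ)/def2-SVP in the gas phase. How high is the barrier itself? The calculation gives a barrier of 14.0 kcal/mol in enthalpy above the complex of the two partners at ωB97M-V/def2-TZVP//B3LYP-D3(BJ)/def2-SVP in the gas phase. And where does the step end? On the board we finish with a reaction energy in enthalpy between the minima at the two ends of the path at ωB97M-V/def2-TZVP//B3LYP-D3(BJ)/def2-SVP in the gas phase that comes to -35.8 kcal/mol.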